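The forecaster's first thought on seeing `CC1(C)Oc2ccc(cc2[C@H]([N:9](CC(OC(C)(C)C)=O)CCC[CH2:6][Br:1])[C@H]1O)C#N>>CC1(C)Oc2c([C@H]([N+:9]3([CH2:6]CCC3)CC(=O)OC(C)(C)C)[C@H]1O)cc(C#N)cc2.[Br-:1]` was that a neutral molecule would have to become a cation and an anion. In kind, the step is a ring closure in which an amine displaces bromide from its own chain. In the reactant N9 carries three carbon groups: a methylene next to the tert-butyl ester, a four-carbon chain whose terminal carbon C6 bears Br1, and a carbon of the fused ring system that stands next to the carbon with the hydroxyl group. The drawn product has a five-membered ring with a formal positive charge on its nitrogen, beside a bromide anion. Between these two drawings, N9-C6 forms and C6-Br1 breaks.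

The forecaster reasoned that nothing around the molecule would ease those developing charges. It expected this to raise the barrier. The forecaster reasoned that N9 should be a poor nucleophile because the ester-bearing methylene would draw electron density from it. The forecaster thought that the benzylic ring carbon on N9 would prevent a tight approach, and it expected a longer forming bond. Against this, the forecaster argued that the neighbouring hydroxyl group could help the departing bromide. It reasoned that the bromide would stay close to the positive centre, and it expected this to offset much of the cost of separation. The forecaster argued that C6 should react readily as a primary carbon, and that bromide should leave well. The forecaster concluded that one figure for the barrier and one length for each changing bond could be named. It expected N9-C6 to stay longer at the transition state than in the product, and it expected C6-Br1 to be stretched from its normal length.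

The source of both geometries and energies is a neural network potential named OrbMol v2. The measure is gas-phase electronic energy, from the path's first minimum, unless said otherwise. The computed step has a -6.1 kcal/mol reaction energy from the first minimum to the last, where the products remain together as an ion pair. For the climb itself, the calculation returns a barrier that comes to 27.6 kcal/mol. The blind guess of 23.0 kcal/mol for the barrier ended up 4.6 kcal/mol too low. The path was traced from a single starting conformer.

Now the two changing bonds. GFN2-xTB supplied the Wiberg bond orders. The bond that forms carries a bond order of 0.37 for N9-C6 at the saddle point. Its geometry appears in the optimised structures as N9-C6 at 1.52 Å at the path's product end and N9-C6 at 1.99 Å at the saddle point. The forecast of 2.05 Å for N9-C6 was 0.06 Å too long.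

The bond that breaks remains. Its computed value is a bond order of 0.50 for C6-Br1. The optimised structures have C6-Br1 measuring 1.95 Å at the start of the path and C6-Br1 at 2.55 Å at the transition state. The forecast of 2.58 Å for C6-Br1 turned out 0.03 Å too long. The potential approximates ωB97M-V in def2-TZVPD.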